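A: How high is the barrier for this ring to move?

B: Take the drawing first. `c1cc([N+](=O)[O-])ccc1Nc1ccc(cc1)N[C:4](=[S:5])[N:3]1[CH2:6][CH2:8][N:9]([CH2:1][CH2:2]1)[CH3:7]`

A: I see a saturated ring with N3 and N9 facing each other across it, joined through C2-C1 on one side and through C6-C8 on the other. N9 carries the methyl group C7. N3 carries C4, a thiocarbonyl carbon with S5 on it, and from C4 an amine nitrogen leads through a benzene ring and a further amine nitrogen to a nitrophenyl ring.

B: What happens here is a piperazine ring passing out of its chair. The whole chain C8-C6-N3-C2-C1-N9 takes part, and both substituted nitrogens sit inside it. Behind energies and structures stands OrbMol v2, a neural network potential.

A: Where does the methyl group stand at the start, and which chair is this?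

B: C7 on N9 is axial in the starting chair. The path starts from this chair, which need not be the lower one.

A: Where does the ring go from there, and how deep is the pucker along the way?

B: A chair stands at the start and a twist-boat at the end. In the chair the ring's puckering amplitude is 0.52 Å, at the transition state 0.59 Å, in the twist-boat 0.74 Å.

A: Does N9 change its pyramid, and does the thiocarbonyl group turn on N3?

B: The angle sum at N9 moves from about 335° through 335° in the transition structure to about 335°. The twist about N3-C4 (zero when flat) is about 10° in the transition state.

A: What was the model behind these numbers trained on?

B: The potential was fitted to ωB97M-V in def2-TZVPD.

A: Then back to my question: how high?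

B: Barriers start from the starting form, as gas-phase electronic energy, except where stated. The chair reaches the saddle point over a barrier of 4.9 kcal/mol in electronic energy. The barrier belongs to one initial conformer. The same step carries a free energy barrier of 5.4 kcal/mol at 298 K (low modes after Grimme).

A: And where does the step end?

B: The end lies 1.1 kcal/mol above the start in electronic energy. The twist-boat returns to the chair over 3.8 kcal/mol in electronic energy for the reverse step. In free energy at 298 K, the end minus the start is 1.0 kcal/mol.

A: And the other chair?

B: The step ends before the inverted chair, which was left out.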